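Take the ring of five atoms in which the bonds change, and read it off the drawing: `COC[N:8]=[N+:1]=[N-:7].FC(F)(F)Oc1ccc([C:6]#[N:2])cc1>>COC[n:8]1[n:1][n:7][n:2][c:6]1-c1ccc(OC(F)(F)F)cc1`. As drawn, from left to right, this step is a 1,3-dipolar cycloaddition of an organic azide to a cyano group. The ring runs through N8, N1 and N7 of the azide and through N2 and C6 of the cyano group. Two bonds form, N8-C6 and N7-N2, and the two molecules become one. N8 keeps its methoxymethyl group, and C6 keeps the benzene ring with its trifluoromethoxy group.

How high is the saddle point between these two ends? And what exactly is being counted when that height is called the barrier? A number needs its terms named: what follows is electronic energy at ωB97M-V/def2-TZVP on geometries from B3LYP-D3(BJ)/def2-SVP in the gas phase, with each barrier counted from the separated molecules, wherever nothing else is named. On those terms, the step has a barrier of 24.3 kcal/mol at ωB97M-V/def2-TZVP//B3LYP-D3(BJ)/def2-SVP in the gas phase, in electronic energy, above the separated molecules.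

Is that bare figure the one to keep? The first thing to ask about is the zero-point energy, and with it the step has a barrier of 25.0 kcal/mol at ωB97M-V/def2-TZVP//B3LYP-D3(BJ)/def2-SVP in the gas phase, in electronic energy with zero-point energy, above the separated molecules. Enthalpy is the next kind of energy to examine, and it brings a barrier of 24.6 kcal/mol at ωB97M-V/def2-TZVP//B3LYP-D3(BJ)/def2-SVP in the gas phase, in enthalpy, above the separated molecules. Free energy comes next, and here the calculation reports a barrier of 38.8 kcal/mol at ωB97M-V/def2-TZVP//B3LYP-D3(BJ)/def2-SVP in the gas phase, in free energy (harmonic, 1 atm), above the separated molecules. What has to be known about the low modes? Treated after Grimme, they give a barrier of 39.5 kcal/mol at ωB97M-V/def2-TZVP//B3LYP-D3(BJ)/def2-SVP in the gas phase, in free energy (low modes after Grimme, 1 atm), above the separated molecules.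

One choice still stands open in a free energy. A standard state names the concentration or pressure at which each species is taken to stand when its free energy is quoted, and for dissolved molecules it is a concentration. On that footing, the harmonic treatment gives a barrier of 36.9 kcal/mol at ωB97M-V/def2-TZVP//B3LYP-D3(BJ)/def2-SVP in the gas phase, in free energy (harmonic, 1 M), above the separated molecules. The low modes after Grimme, on the same footing, give a barrier of 37.6 kcal/mol at ωB97M-V/def2-TZVP//B3LYP-D3(BJ)/def2-SVP in the gas phase, in free energy (low modes after Grimme, 1 M), above the separated molecules.

What then of the method itself, with the structures left untouched? With the saddle point and the minima on both sides kept as optimised at B3LYP-D3(BJ)/def2-SVP, the barrier in electronic energy above the separated molecules in the gas phase comes to 19.5 kcal/mol at B3LYP-D3(BJ)/def2-SVP, 26.6 kcal/mol at B3LYP/6-31G(d), 22.7 kcal/mol at M06-2X/6-31G(d), 18.7 kcal/mol at PBE0-D3(BJ)/def2-SVP and 24.3 kcal/mol at ωB97M-V/def2-TZVP. Each of these can also be held against the level that produced the geometries. Taking the first such pair, with B3LYP-D3(BJ)/def2-SVP as the reference, B3LYP/6-31G(d)//B3LYP-D3(BJ)/def2-SVP gives a barrier, counted from the separated molecules, that is 7.1 kcal/mol higher, in electronic energy in the gas phase. For the next pair, with B3LYP-D3(BJ)/def2-SVP as the reference, M06-2X/6-31G(d)//B3LYP-D3(BJ)/def2-SVP gives a barrier, counted from the separated molecules, that is 3.2 kcal/mol higher, in electronic energy in the gas phase. For the remaining pair, with B3LYP-D3(BJ)/def2-SVP as the reference, PBE0-D3(BJ)/def2-SVP//B3LYP-D3(BJ)/def2-SVP moves the barrier, counted from the separated molecules, by no more than 0.8 kcal/mol, in electronic energy in the gas phase: the two values count as about the same.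

One question remains: where does the step lead, once the ring has closed? The step has a reaction energy of -26.2 kcal/mol at ωB97M-V/def2-TZVP//B3LYP-D3(BJ)/def2-SVP in the gas phase, in electronic energy, between the minima at the two ends of the path. The path shows a reaction energy of -22.6 kcal/mol at B3LYP-D3(BJ)/def2-SVP in the gas phase, in electronic energy, between the minima at the two ends of the path.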